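Bonds to track in `N#CC[C:3]1(CC#N)[CH2:7][C:5](=O)[CH2:8]1>>N#CC[C:3](CC#N)=[CH2:8].O=[C:5]=[CH2:7]`: C7-C3 and C8-C5 break. C7-C5 rises to a double bond, and C3-C8 rises to a double bond too. Nothing new gets joined here: each pair of atoms bonded in the products is already bonded in the reactant.

The reactant `N#CC[C:3]1(CC#N)[CH2:7][C:5](=O)[CH2:8]1` is a four-membered ring ketone with two cyanomethyl arms on one ring carbon. Tracing the atoms: C5 holds on to its oxygen and stays bonded to C7, which gives `C=C=O`. C3 holds on to both arms and stays bonded to C8, which gives `C=C(CC#N)CC#N`. As drawn, from left to right, this step is a [2+2] cycloreversion of a cyclobutanone to a ketene and an alkene.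

Note to self: the same saddle point can be quoted as several barriers, all correct, and I want to keep them apart. How high is the barrier? Counted from where? How does the height move with the level of theory? And what does a surrounding medium do to it?

The setting, unless another is named: electronic energy, ωB97M-V/def2-TZVP//B3LYP-D3(BJ)/def2-SVP, the gas phase, with a barrier measured from the reactant at its lowest located minimum. Quoted this way, the step has a barrier that comes to 56.8 kcal/mol in electronic energy above the reactant at its lowest located minimum at ωB97M-V/def2-TZVP//B3LYP-D3(BJ)/def2-SVP in the gas phase.

Now the starting point of the count. The left side of the arrow holds one molecule, so there are no two partners to separate there. The minimum at the reactant end of the path is a starting point of its own, though. That zero carries a barrier that comes to 56.6 kcal/mol in electronic energy above the minimum at the reactant end of the path at ωB97M-V/def2-TZVP//B3LYP-D3(BJ)/def2-SVP in the gas phase.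

Next question: what happens to the height when only the method of the energy calculation changes? One set of structures, the saddle point and the minima on both sides as optimised at B3LYP-D3(BJ)/def2-SVP, gives a barrier in electronic energy above the reactant at its lowest located minimum in the gas phase of 49.5 kcal/mol at B3LYP-D3(BJ)/def2-SVP, 47.1 kcal/mol at B3LYP-D3(BJ)/def2-TZVP, 57.7 kcal/mol at M06-2X/6-31G(d), 54.6 kcal/mol at M06-2X/def2-TZVP and 56.8 kcal/mol at ωB97M-V/def2-TZVP.

Each of these can also be set against the level that made the geometries. Starting with the same functional family, from B3LYP-D3(BJ)/def2-SVP to B3LYP-D3(BJ)/def2-TZVP//B3LYP-D3(BJ)/def2-SVP the barrier, counted from the reactant at its lowest located minimum, falls by 2.4 kcal/mol; both barriers are in electronic energy in the gas phase. Then comes the other family, with its two basis sets: from B3LYP-D3(BJ)/def2-SVP to M06-2X/6-31G(d)//B3LYP-D3(BJ)/def2-SVP the barrier, counted from the reactant at its lowest located minimum, rises by 8.2 kcal/mol; both barriers are in electronic energy in the gas phase. Its second entry is this: from B3LYP-D3(BJ)/def2-SVP to M06-2X/def2-TZVP//B3LYP-D3(BJ)/def2-SVP the barrier, counted from the reactant at its lowest located minimum, rises by 5.1 kcal/mol; both barriers are in electronic energy in the gas phase.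

The medium comes last, and how far it moves the barrier is the thing to note down. Going from the gas phase to a conductor-like polarizable continuum model of acetonitrile at B3LYP-D3(BJ)/def2-SVP, in electronic energy, moves the barrier, counted from the reactant at its lowest located minimum, by 0.0 kcal/mol: the two values count as about the same. Next, with a second model of the same solvent, going from the gas phase to the SMD (solvation model based on density) continuum model of acetonitrile at B3LYP-D3(BJ)/def2-SVP, in electronic energy, moves the barrier, counted from the reactant at its lowest located minimum, by 0.8 kcal/mol: the two values count as about the same. Then the other solvent: going from the gas phase to a conductor-like polarizable continuum model of toluene at B3LYP-D3(BJ)/def2-SVP, in electronic energy, moves the barrier, counted from the reactant at its lowest located minimum, by 0.1 kcal/mol: the two values count as about the same.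

Where does the step lead, once the ring has come apart into two molecules? The step has a 20.8 kcal/mol reaction energy in electronic energy between the minima at the two ends of the path at B3LYP-D3(BJ)/def2-SVP in the gas phase. The step shows a 21.8 kcal/mol reaction energy in electronic energy between the minima at the two ends of the path at ωB97M-V/def2-TZVP//B3LYP-D3(BJ)/def2-SVP in the gas phase.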